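Which bond do you have to make and which do you have to break in `C[Si](C)(C)C/[N:9]=[CH:4]/[O:5][C:2](C)=O>>C[Si](C)(C)C[N:9]([C:2](C)=O)[CH:4]=[O:5]`? As drawn, from left to right, this step is a Mumm rearrangement. You make N9-C2 and you break O5-C2. What does the reactant look like? N9 carries a trimethylsilylmethyl group and a double bond to C4. C4 carries one hydrogen and O5, and as drawn, O5 and the trimethylsilylmethyl group stand on opposite sides of that double bond. O5 is joined to C2, the carbonyl carbon of an acetyl group, which bears a methyl group and a doubly bonded oxygen. What happens at C2? C2 passes from O5 to N9, taking its methyl group and carbonyl oxygen with it. What becomes of the atoms it leaves? C4-O5 rises to a double bond, and C4-N9 drops to a single bond. And the product? It is an imide: N9 carries three carbons, namely the methylene carbon of the trimethylsilylmethyl group, C2 of the acetyl group and C4, which is the carbon of a formyl group with O5 as its oxygen. A solvent model enters by single points alone, on the geometries optimised in the gas phase; barriers are told in electronic energy, at B3LYP-D3(BJ)/def2-SVP; the zero of every barrier is the reactant at its lowest located minimum. This step's barrier stands at 19.9 kcal/mol in a conductor-like polarizable continuum model of acetonitrile and at 19.6 kcal/mol in the SMD (solvation model based on density) continuum model of acetonitrile: a change of -0.3 kcal/mol. Taking the 155 counted steps of the class together, the shifts centre on a median of -0.5 kcal/mol, with eight of ten inside -0.8 kcal/mol to -0.3 kcal/mol; this step belongs to those counted and lies at the upper edge of that span. Should a further step of the class come up, take 0.5 kcal/mol off its barrier in the conductor-like model of acetonitrile to estimate the one in the SMD model of acetonitrile; that estimate has a margin of 0.3 kcal/mol, the span's greatest distance from the median; the margin speaks of the shift alone and leaves open whether either model is right; at 0.3 kcal/mol the margin is over half of the median's 0.5 kcal/mol: the rule says which way the barrier shifts rather than how far. Taking this step as the case, 19.9 kcal/mol less 0.5 kcal/mol is 19.4 kcal/mol; computed in the SMD model of acetonitrile, the barrier is 19.6 kcal/mol; the gap, 0.2 kcal/mol, lies inside the margin; without the 0.5 kcal/mol of the rule the gap is 0.3 kcal/mol.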